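`FC(F)(F)[C:6]([CH:3]=[C:4]=[O:8])=[O:1].Fc1ccc([C:5]#[CH:2])cc1>>Fc1ccc(-[c:5]2[c:4](=[O:8])[cH:3][c:6](C(F)(F)F)[o:1][cH:2]2)cc1`

`Cl[C:6]([CH:3]=[C:4]=[O:8])=[O:1].Fc1ccc([C:5]#[CH:2])cc1>>Fc1ccc(-[c:5]2[c:4](=[O:8])[cH:3][c:6](Cl)[o:1][cH:2]2)cc1`

The two reactions shown share their class: either one, taken from left to right as drawn, is a [4+2] cycloaddition of an alpha-oxoketene with an alkyne to a 4H-pyran-4-one.

The trifluoromethyl member and the chloro member share one alkyne, whose C5 carries a fluorinated benzene ring and whose C2 carries hydrogen. They also share the labelled chain of the alpha-oxoketene: O1 doubly bonded to C6, C6 singly bonded to C3, C3 doubly bonded to C4, and C4 doubly bonded to O8. The left-hand side of each reaction consists of these two separate molecules. The right-hand side of each is one molecule with a six-membered ring. That ring runs from O1 through C2, C5, C4, C3 and C6 back to O1, with O8 outside it on C4 and the fluorinated benzene ring on C5. The new bonds are O1-C2 and C4-C5, and they join the two molecules; no pair of atoms bonded on the left-hand side is parted on the right-hand side. O1-C6 drops to a single bond, C3-C4 drops to a single bond, and C6-C3 rises to a double bond. C2-C5, a triple bond on the left-hand side, is a double bond on the right-hand side. The one group that is changed stands on C6: a trifluoromethyl group in the trifluoromethyl member, a chlorine atom in the chloro member. On both sides of each reaction, the group sits on C6, an atom whose bonds to O1 and C3 change. It is next to O1, which carries the new bond to C2, and two bonds away from C4, which carries the new bond to C5.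

The same structures, those optimised in the gas phase, are used in both media; for both members the reaction energy is taken between the separate, relaxed molecules of the two sides, right-hand side less left-hand side; the reaction energies compared are electronic ones, from the single level B3LYP-D3(BJ)/def2-SVP; reaction energies are ranked with their signs, the more negative being the lower, and not ranked at 1.0 kcal/mol or less apart.

The reaction energies in the gas phase are -61.2 kcal/mol (the trifluoromethyl member) and -49.1 kcal/mol (the chloro member); the difference comes to 12.1 kcal/mol, and the lower value belongs to the trifluoromethyl member.

In a conductor-like polarizable continuum model of acetonitrile, -59.7 kcal/mol is computed as the reaction energy of the trifluoromethyl member, -47.9 kcal/mol as that of the chloro member: a difference of 11.8 kcal/mol, and the trifluoromethyl member lies lower.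

The difference, the chloro member's reaction energy less the trifluoromethyl member's, is itself a reaction energy: that of a formal exchange, the chloro member's reaction run forwards and the trifluoromethyl member's run backwards.

As the medium changes, the trifluoromethyl member's reaction energy shifts by +1.5 kcal/mol, the chloro member's by +1.2 kcal/mol; the difference reads +12.1 kcal/mol in the gas phase and +11.8 kcal/mol in the conductor-like model of acetonitrile and so changes by 0.3 kcal/mol.

From 229 reactions of this class 333 pairs were formed and counted: one reaction energy shifts by 0.9 kcal/mol and a pair's difference by 0.4 kcal/mol (median sizes); in eight pairs out of ten the difference changes by 1.1 kcal/mol at most; a lower member is named in the gas phase in 217 pairs; in the conductor-like model of acetonitrile that member stays lower in 196, gives way in 1, and the call is too close in 20; this pair is part of that count.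

If a further pair from the class is to be judged, take the difference as it stands in the gas phase and use that value in the conductor-like model of acetonitrile: eight pairs out of ten stay within 1.1 kcal/mol; the lower member stays the lower in 196 of 217 pairs that can be ranked; the 0.4 kcal/mol of a difference compares with 0.9 kcal/mol for a reaction energy on its own: at least double; the counts compare one setting with the other and give no verdict on the continuum model.

In this pair the difference changes by 0.3 kcal/mol, within the rule's 1.1 kcal/mol; in the gas phase as in the conductor-like model of acetonitrile, the lower reaction energy belongs to the trifluoromethyl member.

How often such an estimate holds was counted on some computed cases of the class; for further cases it may hold less often.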